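Three methyl groups sit on the silicon and a methoxymethyl group sits on the carbonyl carbon of the molecule on the left: `COC[C:7](=[O:2])[Si:6](C)(C)C>>COC[C:7][O:2][Si:6](C)(C)C`. The step drawn here, read from left to right, is a 1,2-shift of silicon from carbon to oxygen in an acylsilane. The reactant, `COC[C:7](=[O:2])[Si:6](C)(C)C`, is that acylsilane, with C7 as its carbonyl carbon, O2 as the carbonyl oxygen and Si6 bonded directly to C7. The product, `COC[C:7][O:2][Si:6](C)(C)C`, is one neutral molecule too, a siloxycarbene: C7 is drawn with no hydrogen and no formal charge. On the product side Si6-O2 is the new bond, and Si6-C7 is gone. C7-O2, a double bond in the acylsilane, drops to a single bond in the siloxycarbene. Si6 swaps C7 for O2 as a bonding partner. Counting the double bond twice, C7 has four bonds on the left and two on the right, one of them to the methylene carbon that carries the methoxy group. O2 has two bonds on each side: both to C7 on the left, one to C7 and one to Si6 on the right. The class is one in which one molecule becomes another; each reaction energy is the difference between the reactant and the product, each at its lowest located minimum: what the product side has, less what the reactant side has; energies, geometries and harmonic frequencies alike come from B3LYP-D3(BJ)/def2-SVP, gas phase; free energies are for ideal gases at 298.15 K, each species at 1 atm. For this step the calculation gives a reaction energy of 31.5 kcal/mol in electronic energy and of 30.7 kcal/mol in free energy: its correction is -0.8 kcal/mol. The correction splits into -1.0 kcal/mol from zero-point energy and thermal enthalpy and +0.2 kcal/mol from the entropy term. Whatever the class, over 14,077 computed steps in which one molecule becomes another, the largest with 26 non-hydrogen atoms, 0.0 kcal/mol is the median correction, and from -1.7 kcal/mol to +2.8 kcal/mol lie four in five; so a step of no known class is estimated by its electronic reaction energy unchanged, with 2.8 kcal/mol as the margin. In this one class 105 steps are counted: median correction -0.8 kcal/mol, four fifths of them between -1.5 kcal/mol and -0.1 kcal/mol; the step told here stands inside that range. On a further step of the class the estimate of the reaction energy in free energy is its electronic reaction energy less 0.8 kcal/mol, give or take 0.7 kcal/mol, that range's farthest reach from its median; it is the correction's spread that the margin measures: how accurate the reaction energy is at this level is another matter. Worked on this step, the rule by the count of molecules keeps 31.5 kcal/mol; computed: 30.7 kcal/mol; 0.8 kcal/mol apart, inside the count's margin of 2.8 kcal/mol. With the class's median, 31.5 kcal/mol less 0.8 kcal/mol, the estimate for this step, 30.7 kcal/mol, meets the computed value to the tenth; on this step the class's rule is the closer of the two. On the same geometries the more reliable ωB97M-V/def2-TZVP gives this step an electronic reaction energy of +24.5 kcal/mol.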